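`N#CC/[CH:4]=[S+:7]/[O-:8].CC(C)(C)[C:5]#[CH:6]>>CC(C)(C)[C:5]1=[CH:6][C@H:4](CC#N)[S:7][O:8]1`

`N#CC/[CH:4]=[S+:7]/[O-:8].FC(F)(F)[C:5]#[CH:6]>>N#CC[C@H:4]1[S:7][O:8][C:5](C(F)(F)F)=[CH:6]1`

Each of the two reactions drawn here, read from left to right, is a 1,3-dipolar cycloaddition of a sulfine (a thiocarbonyl oxide) to an alkyne.

One group separates the two reactions: on the alkyne carbon C5, the tert-butyl member carries a tert-butyl group and the trifluoromethyl member a trifluoromethyl group. The other alkyne carbon, C6, bears a hydrogen atom in both members, and each alkyne is terminal. The sulfine partner is the same in both. Its carbon, C4, carries a hydrogen atom and a cyanomethyl group and is double-bonded to S7. S7 has a formal positive charge and is bonded to O8, which has a formal negative charge. Two bonds form, C4-C6 and O8-C5, and no bond is drawn as breaking. C4-S7 drops to a single bond, and C6-C5 drops to a double bond. The varied group stands directly on C5, an atom that takes up one of the new bonds. Each product is a five-membered ring made up of C4, S7, O8, C5 and C6, with sulfur bonded to oxygen. In that ring, C5 retains the varied group, C6 its hydrogen atom, and C4 its hydrogen atom and cyanomethyl group.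

The kind of energy and the medium stay the same throughout: electronic energy, in the gas phase; a barrier means, for both members, the height above the separated molecules; both levels are asked on one set of geometries, optimised at B3LYP-D3(BJ)/def2-SVP; no lower barrier is named where the two lie within 1.0 kcal/mol.

The tert-butyl member comes to a barrier of 6.9 kcal/mol at B3LYP-D3(BJ)/def2-SVP, the trifluoromethyl member to one of 8.7 kcal/mol; the gap is 1.8 kcal/mol, and the lower barrier is the tert-butyl member's.

At B3LYP-D3(BJ)/def2-TZVP, the tert-butyl member has a barrier of 14.6 kcal/mol and the trifluoromethyl member one of 16.4 kcal/mol; the gap is 1.8 kcal/mol, and the lower barrier is the tert-butyl member's.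

Set against B3LYP-D3(BJ)/def2-SVP, B3LYP-D3(BJ)/def2-TZVP moves the tert-butyl member's barrier by +7.7 kcal/mol and the trifluoromethyl member's by +7.7 kcal/mol: taken as the trifluoromethyl member's barrier less the tert-butyl member's, the gap is +1.8 kcal/mol before the change and after, no move to the tenth.

Among 562 counted pairs that 457 reactions of the class form, a single barrier moves by a median of 8.1 kcal/mol, the gap of a pair by a median of 0.6 kcal/mol, signs left aside; eight of ten gaps keep within 1.0 kcal/mol; counted over the 276 pairs whose gap is called at B3LYP-D3(BJ)/def2-SVP: the same order at B3LYP-D3(BJ)/def2-TZVP in 217, the other order in none, too close to call in 59; this pair is among those counted.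

As for a further pair of this class, the gap at B3LYP-D3(BJ)/def2-TZVP is usually found within 1.0 kcal/mol of the gap at B3LYP-D3(BJ)/def2-SVP; the barriers themselves move at least twice as far: 8.1 kcal/mol in the median against 0.6 kcal/mol; these numbers are on the change of level alone, not on how true either level is.

This pair's own move of the gap, 0.0 kcal/mol, lies within the 1.0 kcal/mol of eight in ten; the order of the two holds, with the tert-butyl member the lower at B3LYP-D3(BJ)/def2-SVP as at B3LYP-D3(BJ)/def2-TZVP.

How often such an estimate holds was counted on some computed cases of the class; for further cases it may hold less often.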